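The first reactant is `C[C:9]#[N+:1][O-:4]`. Its carbon C9 bears a methyl group and is drawn with a triple bond to N1, which carries a formal positive charge; N1 in turn is bonded to O4, which carries the formal negative charge. These three atoms, C9, N1 and O4, make up one reacting unit.

The other reactant is `CO[C:3]1=[CH:8]CCC1=O`, a ring of five carbon atoms. C3 and C8 are joined by the drawn double bond. C3 bears a methoxy group and sits next to the ring's carbonyl carbon. C8 bears a hydrogen and is bonded to a methylene group of the ring.

The product is `CO[C@@:3]12C(=O)CC[C@@H:8]1[O:4][N:1]=[C:9]2C`. A comparison of the drawings gives the bookkeeping. C9-C3 forms and O4-C8 forms. C9-N1 drops to a double bond, and C3-C8 drops to a single bond. C3 ends with four substituents that are all other than hydrogen: the methoxy oxygen, the carbonyl carbon, C8 and C9. The new ring contains C9, N1, O4, C8 and C3, and it shares the C3-C8 edge with the carbocycle.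

At the transition state the reacting atoms form a ring of five atoms. Three things are open. Where on the path does the transition state lie? How high is it? And how long are the two new bonds at the points that the path passes through?

Two conventions are needed to follow the path. For what is counted as a bond, the bond orders are of Wiberg's kind, in the IAO basis. For the heights, energies are given in electronic energy at B3LYP-D3(BJ)/def2-SVP in the gas phase, unless something else is named, and a barrier is counted from the complex of the two partners.

Does the change of the bonds fall into separate episodes? According to the computed path, along the path the bonds change in one stage.

Where does the top of the path lie? In the calculation, the transition state comes at 39% of the stretch of the path in which the bonds change. As to its character, judged by how far the bond changes have come, the transition state is early.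

What do the two gaps across the ring look like at that place, from C9 to C3 on one side and from O4 to C8 on the other? There, 39% into the stretch of the path in which the bonds change, the electronic energy at B3LYP-D3(BJ)/def2-SVP in the gas phase stands at 21.1 kcal/mol above the complex of the two partners; C9-C3 is 2.16 Å long (bond order 0.30), O4-C8 is 2.14 Å long (0.31).

How high is the climb, then? The path's own level yields a barrier of 21.1 kcal/mol in electronic energy above the complex of the two partners at B3LYP-D3(BJ)/def2-SVP in the gas phase. A single-point energy on the same geometries yields a barrier of 22.6 kcal/mol in electronic energy above the complex of the two partners at ωB97M-V/def2-TZVP//B3LYP-D3(BJ)/def2-SVP in the gas phase.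

How far along does each new bond reach the middle of its change? On the carbon side, C9-C3 reaches half of its change at 52% of the stretch of the path in which the bonds change. On the oxygen side, O4-C8 reaches half of its change at 53% of that stretch.

The remaining thing to look at lies beyond the top, on the product side, where both contacts and the energy can be read again. At that stage, 74% into the stretch of the path in which the bonds change, the electronic energy at B3LYP-D3(BJ)/def2-SVP in the gas phase stands at 4.0 kcal/mol above the complex of the two partners; C9-C3 is 1.77 Å long (bond order 0.74), O4-C8 is 1.83 Å long (0.68).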